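The bond to be made in `CO[C:3](=O)[C@:7]1(C)[CH:9]=[CH:2][CH:6]=[C:4]1OC(C)C>>CO[C:3](=O)[C@:4]1(OC(C)C)[C:7](C)=[CH:9][CH:2]=[CH:6]1` is C3-C4, and the bond to be broken is C3-C7. As drawn, from left to right, this step is a [1,5]-sigmatropic shift of an acyl group around a cyclopentadiene ring.

What is the molecule on the left? Its ring has five carbons: C7, C9, C2, C6 and C4. C7 is the ring carbon with four single bonds. It carries a methyl group and the ester group, whose carbonyl carbon is C3, and C3 also bears a doubly bonded oxygen and a methoxy group. The two ring double bonds are C2-C9 and C4-C6. C4 bears an isopropoxy group and is bonded to C7, while C2, C6 and C9 each bear one hydrogen.

What is the molecule on the right? It is an isomer of the reactant, since no atom enters or leaves, and it has the same ring of five carbons. Here C4 is the ring carbon with four single bonds, and it carries the isopropoxy group and the ester group, attached through C3. C7 holds on to its methyl group and is now a doubly bonded ring carbon. The two ring double bonds are C7-C9 and C6-C2.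

Which bonds change besides the two at C3? C7-C9 rises to a double bond, and C6-C2 rises to a double bond. C4-C6 drops to a single bond, and C2-C9 drops to a single bond. Of the five ring bonds, the one between C4 and C7 alone is drawn as a single bond on both sides.

What stands at the reacting atoms? C3 takes its doubly bonded oxygen and its methoxy group along from C7 to C4. C7 and C4 are ring neighbours, so the ester group moves by one ring position. The carbon it leaves bears a methyl group, and the carbon it reaches bears an isopropoxy group. C9 is the other ring neighbour of C7, and C6 is the other ring neighbour of C4; each of these two carries a hydrogen and no further group. C7 in the reactant and C4 in the product are both drawn as stereocentres.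

Counted from the minimum at the reactant end of the path, the energies are electronic, at B3LYP-D3(BJ)/def2-SVP in the gas phase; how far a bond has come is measured by the share made of its change in Wiberg bond order from end to end of the path. This step's barrier is 33.8 kcal/mol and its reaction energy +10.1 kcal/mol. At the saddle point C3-C4 measures 1.92 Å (bond order 0.41) and C3-C7 measures 1.96 Å (bond order 0.38).

The 97 steps of its class, computed alike, have a median of 50% for how far the two forming and breaking bonds have come at the saddle point, and eight of ten lie between 48% and 52%; here it is 53% on the mean: this step lies at the upper edge of that span, within a point of its end. Cut in two at their median reaction energy, -1.7 kcal/mol, these steps stand so: the half with the lower reaction energies has its saddle points at a median of 49%, the other half at 50%: within a point of each other: in this class the two halves do not part; this step is of the half with the higher reaction energies. Three classes, computed alike and ordered by their median reaction energies, each with that median and, behind it, the median of how far the bonds have come at its saddle points: a gas-phase insertion of a singlet carbene into the O-H bond of a single alcohol molecule, 31 steps: -60.7 kcal/mol, 59%; a loss of carbon dioxide from a beta-lactone ([2+2] cycloreversion to an alkene), 167 steps: -14.9 kcal/mol, 59%; this step's class, 97 steps: -1.7 kcal/mol, 50%. Within 2 points of the median of this step's class: there lie eight of ten or more of its steps, and so much a next step of the class has to allow for.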